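`C/[N:4]=[C:7](\C)[O:3][c:1]1ccccc1F`

C1-N4 and C1-O3 are the two bonds to look for in `C/[N:4]=[C:7](\C)[O:3][c:1]1ccccc1F>>C[N:4]([C:7](C)=[O:3])[c:1]1ccccc1F`. The step drawn here, read from left to right, is a Chapman rearrangement. On the left stands an imidate, a single molecule with a benzene ring tied through C1 to O3. O3 is bonded in turn to C7, which carries a methyl group and a double bond to N4. N4 bears a methyl group of its own and has no bond to the ring. C1 has two ring neighbours: one is a carbon bearing fluorine, the other a carbon bearing hydrogen. On the right stands an amide, again a single molecule with the same atoms. N4 has three carbon neighbours here: C1, C7 and its methyl carbon. C7 is a carbonyl carbon, with O3 as its oxygen and a methyl group as its third partner. C1-N4 is the new bond on the product side, and C1-O3 is gone: C1 passes from O3 to N4. O3, which held two single bonds on the left, is bonded to C7 alone. O3-C7 rises to a double bond, and C7-N4 drops to a single bond. Electronic energies in the gas phase are used throughout; reaction energies are differences between the reactant and the product, each at its lowest located minimum; both levels are run on one set of geometries, from B3LYP-D3(BJ)/def2-SVP. For this step the calculation gives a reaction energy of -19.7 kcal/mol at B3LYP/def2-SVP and of -21.9 kcal/mol at B3LYP-D3(BJ)/def2-SVP, a shift of -2.2 kcal/mol. For this class (151 counted steps), shifts run from -3.4 kcal/mol to -1.7 kcal/mol in eight cases of ten, with a median of -2.4 kcal/mol; this step is among those counted and lies inside that span. As to a further step of the class, the estimate of the reaction energy at B3LYP-D3(BJ)/def2-SVP is the value at B3LYP/def2-SVP less 2.4 kcal/mol, give or take 1.0 kcal/mol (how far the span above reaches from its median); the margin is on the shift between the two levels alone, not on how accurate either level is. Applied to this step, the rule turns -19.7 kcal/mol into -22.1 kcal/mol (less 2.4 kcal/mol); at B3LYP-D3(BJ)/def2-SVP the calculation gives -21.9 kcal/mol, 0.2 kcal/mol away, inside the margin.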